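What does the saddle point of `C1(C)(C)[N+](=Cc2ccc(cc12)[O-])[O-:7].c1c(ccc(F)c1)[CH2:2][Br:5]>>CC1(C)[N+](=Cc2c1cc([O-])cc2)[O:7][CH2:2]c1ccc(cc1)F.[Br-:5]` look like, and what does it cost? The change drawn is a substitution of halide by an anion. In the substrate, O7 carries a formal negative charge and sits on a positively charged nitrogen. That nitrogen belongs to a five-membered ring, where it is double-bonded to a ring carbon bearing one hydrogen and singly bonded to a carbon with two methyl groups. A second negatively charged oxygen sits on the fused benzene ring and keeps its charge in the product as drawn. In the fluorobenzyl bromide, C2 is a methylene carbon bonded to Br5 and to a benzene ring with fluorine at the opposite ring position. Two bonds change, both at C2: O7-C2 forms and C2-Br5 breaks. Throughout, Wiberg bond orders and charges were taken from GFN2-xTB. How stretched is the breaking bond at the saddle point, and how close has O7 come to C2? The reactant has C2-Br5 of length 1.98 Å at the path's reactant end. The saddle point has lengths of 2.06 Å for O7-C2 and 2.43 Å for C2-Br5 in the transition structure, and the product has O7-C2 of length 1.44 Å at the end of the path. What bond orders belong to the two distances at the transition state? The calculation assigns an O7-C2 bond order of 0.29 at the saddle point and a C2-Br5 bond order of 0.48. Which partner supplies charge to the other? Between the two, the substrate has given up charge at the transition state, and the fluorobenzyl bromide has taken up charge at the transition state. That leaves the cost: how high does the barrier lie? The neural network potential OrbMol v2 gave the energies and structures. For the energy, the measure is gas-phase electronic energy, from the complex of the two partners, where nothing else is named. The calculation gives the step a barrier that comes to 12.8 kcal/mol. The barrier rests on one starting conformer. The potential approximates ωB97M-V/def2-TZVPD.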